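`C[c:3]1[n:1][n:4](C2CCCC2)[c:6](=O)[o:5]1`

Two bonds of the ring have to break: C3-O5 breaks and N4-C6 breaks. No new bond forms between atoms that were apart in the reactant. The whole change, with labels on the reacting atoms, is `C[c:3]1[n:1][n:4](C2CCCC2)[c:6](=O)[o:5]1>>C[C:3]#[N+:1][N-:4]C1CCCC1.O=[C:6]=[O:5]`. The reactant, `C[c:3]1[n:1][n:4](C2CCCC2)[c:6](=O)[o:5]1`, has a five-membered ring made up of C3, N1, N4, C6 and O5 in that sequence, and its labelled form is `C[c:3]1[n:1][n:4](C2CCCC2)[c:6](=O)[o:5]1`. C3 is bonded to N1 and O5 in the ring, and it carries a methyl group outside the ring. N1 is a ring nitrogen with no substituent, bonded to C3 and N4. N4 is bonded to N1 and C6, and it carries a cyclopentyl group. C6 is a carbonyl carbon: it is bonded to N4 and O5 in the ring and bears an exocyclic oxygen through a double bond. O5 is the ring oxygen between C6 and C3.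

Cutting the ring at the two named bonds leaves two fragments: C3, N1 and N4 in one, C6 and O5 in the other. The fragment with C6 and O5 leaves as carbon dioxide, `O=[C:6]=[O:5]`: C6-O5 rises to a double bond, and C6 keeps its exocyclic oxygen. The other fragment is the open-chain product `CC#[N+][N-]C1CCCC1`, labelled `C[C:3]#[N+:1][N-:4]C1CCCC1`. In it C3-N1, drawn double in the ring, is drawn as a triple bond. N1 bears a formal positive charge and N4 a formal negative charge, whereas the reactant as drawn has no formal charges. The methyl group stays on C3 and the cyclopentyl group stays on N4, at the two ends of the chain C3, N1, N4. Both groups end up in this product, and the cyclopentyl ring is its one remaining ring.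

For this reaction's class there is a card, counted over 33 reactions that we computed ourselves; as drawn, each is a loss of carbon dioxide from a 1,3,4-oxadiazol-2(3H)-one to a nitrile imine, and each has a path that joins its two ends; all of them start from a 1,3,4-oxadiazol-2(3H)-one with a methyl, phenyl or pentafluorophenyl group at position 5 and a carbon-bound group on the nitrogen at position 3; this reaction, of which the same holds, is not among them. At ωB97M-V/def2-TZVP//B3LYP-D3(BJ)/def2-SVP in the gas phase, all energies are electronic; a barrier counts from the minimum at the reactant end of the path. The card's barriers have a median of 59.2 kcal/mol, which is the card's estimate for this reaction; eight of ten lie between 57.3 kcal/mol and 60.1 kcal/mol. The card's test on itself: each member is left out in turn and given the median of the others; the mean absolute error is 0.9 kcal/mol, and 88% of the estimates lie within two kcal/mol. For this reaction the calculation gives a barrier of 60.4 kcal/mol. Against the card's middle eight tenths this barrier lies over the span's upper end. The estimate missed by 1.2 kcal/mol, too low; that is about as large as the card's mean error of 0.9 kcal/mol. At the saddle point, C3-O5 measures 2.27 Å to 2.46 Å in eight of ten of the card's reactions; the estimate, their median, is 2.30 Å, the calculated length 2.50 Å, 0.20 Å apart; N4-C6 measures 1.66 Å to 1.78 Å in eight of ten of the card's reactions; the estimate, their median, is 1.76 Å, the calculated length 1.67 Å, 0.09 Å apart. By how far its bonds have changed, this is a late transition state.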